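I start at the reactant end of the path, with two separate molecules and the step as drawn: `N#Cc1cccc([C:8]#[N+:1][CH2-:3])c1.c1coc([C:2]#[N:4])n1>>N#Cc1cccc([C:8]2=[N:1][CH2:3][N:4]=[C:2]2c2ncco2)c1`. The left-hand molecule is a benzene ring with two groups set meta to each other. One is a plain cyano group, which is drawn unchanged on both sides of the arrow. The other is a three-atom chain: C8 sits on the ring, N1 is triple-bonded to C8 and carries the formal plus charge, and C3 is a methylene end with the formal minus charge. The right-hand molecule is a five-membered ring with one oxygen and one nitrogen, and it carries a cyano group on the carbon between those two atoms. In that cyano group C2 is the carbon, bonded to the ring, and N4 is the nitrogen.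

Reading across the arrow, two bonds form: C8-C2 and C3-N4. The three-atom chain and the two atoms of the cyano group end up in one new five-membered ring that holds two nitrogens. C2-N4 and C8-N1 are each drawn triple on the left and double on the right. C8 keeps the benzene ring and C2 keeps the five-membered ring, so the two rings end up on neighbouring atoms of the new ring.

As drawn, from left to right, this step is a 1,3-dipolar cycloaddition of a nitrile ylide to a cyano group.

What a planner wants to know now is the height of the climb and its place on the path. For the energies, unless something else is named, an energy here is an electronic energy at B3LYP-D3(BJ)/def2-SVP in the gas phase and a barrier is counted from the complex of the two partners. For the bonds, the bond orders are of Wiberg's kind, in the IAO basis. The path runs in one stage.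

Where on the way does the transition state lie? The transition state comes at 38% of the stretch of the path in which the bonds change. The atoms to watch are C8 and C2 on one side, C3 and N4 on the other. The point at 38% of the stretch of the path in which the bonds change has an electronic energy at B3LYP-D3(BJ)/def2-SVP in the gas phase of 10.6 kcal/mol above the complex of the two partners, with 2.24 Å for C8-C2 (bond order 0.26), 2.39 Å for C3-N4 (0.22).

What does the climb cost? The calculation puts the step at a barrier of 10.6 kcal/mol above the complex of the two partners, in electronic energy at B3LYP-D3(BJ)/def2-SVP in the gas phase. Right beside it stands a barrier of 11.1 kcal/mol above the complex of the two partners, in electronic energy at ωB97M-V/def2-TZVP//B3LYP-D3(BJ)/def2-SVP in the gas phase.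

How far have the two forming bonds come at the transition state? The two forming bonds have made 24% of their change in bond order at the transition state, on average: by that measure (under 40% early, over 60% late) it is early; where it lies on the way, in per cent of the stretch, is another measure.

Then look again at C8-C2 and C3-N4. The point at 75% of the stretch of the path in which the bonds change has an electronic energy at B3LYP-D3(BJ)/def2-SVP in the gas phase of 13.0 kcal/mol below the complex of the two partners, with 1.80 Å for C8-C2 (bond order 0.77), 1.89 Å for C3-N4 (0.74). The point at 75% of that stretch is not the path's end: its energy stands 41.4 kcal/mol above the minimum at the product end of the path. The calculation arrives at a reaction energy that comes to -54.4 kcal/mol between the minima at the two ends of the path, in electronic energy at B3LYP-D3(BJ)/def2-SVP in the gas phase.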